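What number is "the barrier" of the step `CC(=O)[N-:2]/[N+:3](C)=[N:4]/C(F)F.N#CC[C:1]#[CH:9]>>CC(=O)[N:2]1[N:3](C)[N:4](C(F)F)[CH:9]=[C:1]1CC#N`, when one saddle point can be quoted in several ways?

Two bonds have to be made, N4-C9 and N2-C1. No bond is lost outright: N4-N3 drops to a single bond, and C9-C1 goes from a triple to a double bond. In the reactants N2 carries the negative formal charge and N3 the positive one, and both charges are gone from the drawn product. N2 bears the acetyl group, N3 the methyl group and N4 the difluoromethyl group; C1 bears the cyanomethyl group and C9 a hydrogen. The product has a ring of five atoms: N2, N3, N4, C9 and C1.

The step drawn here, read from left to right, is a 1,3-dipolar cycloaddition of an azimine to an alkyne.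

Three questions arise from these structures. How high does the saddle point stand? Which kind of energy does that height belong to? From which zero is it counted, the separated molecules or the complex that they form?

Unless something else is named, barriers are counted from the separated molecules and given in electronic energy, in the gas phase, at ωB97M-V/def2-TZVP//B3LYP-D3(BJ)/def2-SVP. The calculation gives a 10.5 kcal/mol barrier in electronic energy above the separated molecules at ωB97M-V/def2-TZVP//B3LYP-D3(BJ)/def2-SVP in the gas phase.

The bare electronic energy is the starting point for the other kinds. Zero-point energy is the first correction, and it yields an 11.6 kcal/mol barrier in electronic energy with zero-point energy above the separated molecules at ωB97M-V/def2-TZVP//B3LYP-D3(BJ)/def2-SVP in the gas phase. The enthalpy of activation is the heat content of the transition state minus that of the starting molecules, with zero-point and thermal energy included. For this step it comes out as an 11.1 kcal/mol barrier in enthalpy above the separated molecules at ωB97M-V/def2-TZVP//B3LYP-D3(BJ)/def2-SVP in the gas phase.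

The harmonic treatment yields a 24.7 kcal/mol barrier in free energy (harmonic, 1 atm) above the separated molecules at ωB97M-V/def2-TZVP//B3LYP-D3(BJ)/def2-SVP in the gas phase. The treatment of the low modes after Grimme brings a 25.5 kcal/mol barrier in free energy (low modes after Grimme, 1 atm) above the separated molecules at ωB97M-V/def2-TZVP//B3LYP-D3(BJ)/def2-SVP in the gas phase. The last setting is the standard state. Here the harmonic treatment stands at a 22.8 kcal/mol barrier in free energy (harmonic, 1 M) above the separated molecules at ωB97M-V/def2-TZVP//B3LYP-D3(BJ)/def2-SVP in the gas phase, and the treatment after Grimme at a 23.6 kcal/mol barrier in free energy (low modes after Grimme, 1 M) above the separated molecules at ωB97M-V/def2-TZVP//B3LYP-D3(BJ)/def2-SVP in the gas phase.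

The second zero is the complex, the minimum at the reactant end of the path. How high is the saddle point from there? The computed answer is a 19.9 kcal/mol barrier in electronic energy above the complex of the two partners at ωB97M-V/def2-TZVP//B3LYP-D3(BJ)/def2-SVP in the gas phase. With the low modes after Grimme, this zero carries a 21.4 kcal/mol barrier in free energy (low modes after Grimme, 1 atm) above the complex of the two partners at ωB97M-V/def2-TZVP//B3LYP-D3(BJ)/def2-SVP in the gas phase. Counted from the complex of the two partners the barrier in electronic energy at B3LYP-D3(BJ)/def2-SVP in the gas phase is 13.1 kcal/mol higher than counted from the separated molecules. One caution: in a basis of this size each partner borrows the other's basis functions once the two are close, which lowers the complex and the transition state by a few kcal/mol against the separated molecules (basis-set superposition).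

Where does the step lead? The path ends with a reaction energy that comes to -57.4 kcal/mol in electronic energy between the minima at the two ends of the path at B3LYP-D3(BJ)/def2-SVP in the gas phase. The better basis set is no part of the question here, and the final figure is simply this. The step has a reaction energy that comes to -59.4 kcal/mol in electronic energy between the minima at the two ends of the path at ωB97M-V/def2-TZVP//B3LYP-D3(BJ)/def2-SVP in the gas phase.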